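Which bonds have to be made and broken in `CC[S+:8]([CH2:2][CH3:3])[CH-:9]c1ccoc1>>[CH2:3]=[CH2:2].CC[S:8][CH2:9]c1ccoc1`?

The step drawn here, read from left to right, is an alpha',beta elimination of a free sulfonium ylide over five centres, the ylide carbon taking the beta hydrogen, giving an alkene and a sulfide.

One bond forms and two break: H3-C9 forms, H3-C3 breaks and C2-S8 breaks. The reactant is a single neutral molecule with two opposite formal charges on bonded atoms. S8 carries the positive charge and three carbons: the methylene carbon of an unlabelled ethyl group, the methylene carbon C2 of the labelled ethyl group, and the ylide carbon C9. C9 carries the negative charge, one hydrogen of its own, and a furan ring, attached through a ring carbon beta to the ring oxygen. In the labelled ethyl group, C2 bears two hydrogens and C3 is a methyl carbon with three, one of which is H3.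

Two molecules stand on the product side. C3-C2 rises to a double bond in ethene, `[CH2:3]=[CH2:2]`, where C2 and C3 each bear two hydrogens. The other product is the neutral sulfide `CC[S:8][CH2:9]c1ccoc1`: S8 now bears two carbons and no formal charge, and C9 is a methylene carbon bearing the former H3, its original hydrogen and the furan ring.

The class here is one where one molecule passes through the saddle point; the barriers stand above the reactant at its lowest located minimum, and B3LYP-D3(BJ)/def2-SVP supplied energies, geometries and harmonic frequencies, for an ideal gas at 298.15 K and 1 atm.

The Gibbs free energy of activation is the electronic barrier plus the changes in zero-point energy and thermal enthalpy, plus the entropy term, which is minus the temperature times the change in entropy.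

This step has an electronic barrier of 14.9 kcal/mol; in free energy it stands at 13.1 kcal/mol: a correction of -1.8 kcal/mol.

Counted over 62 of the class's steps, the correction has a median of -1.9 kcal/mol; the middle four fifths reach from -2.4 kcal/mol to -1.3 kcal/mol; the step told here lies inside that range.

The rule to carry over: electronic barrier less 1.9 kcal/mol gives the barrier in free energy, within 0.6 kcal/mol for at least four in five counted steps.

Here: 13.0 kcal/mol with the median correction, 13.1 kcal/mol by the calculation: 0.1 kcal/mol apart, inside the margin. On the same geometries the more reliable ωB97M-V/def2-TZVP gives this step an electronic barrier of 24.7 kcal/mol.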